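Here are the bonds we have to make and break, all in one line on the board, `CC(=O)N(C)[C:6]1=[CH:4][CH2:9][CH:2]=[CH:8][CH2:11]1>>CC(=O)N(C)[c:6]1[cH:4][cH:9][cH:2][cH:8][cH:11]1.[H][H]`: H9-H11 forms, H9-C9 breaks and C11-H11 breaks. As drawn, from left to right, this step is a loss of dihydrogen from a cyclohexa-1,4-diene to an arene.

Let us walk around the six-membered ring. C6 carries the nitrogen of the amide group, and C9 and C11 are the two ring carbons that each carry a hydrogen we are about to lose, H9 on C9 and H11 on C11. Two ring atoms stand between C9 and C11 on either side: C4 and C6 on one, C2 and C8 on the other. On the left, C4-C6 and C8-C2 are drawn as double bonds, and C9-C4, C9-C2, C6-C11 and C11-C8 as single bonds; on the right all six belong to the arene ring.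

The saddle point and the minima on both sides were optimised at B3LYP-D3(BJ)/def2-SVP, in gas phase, and every other level we look at is a single point on those structures. So we have two questions for the board. How high is the barrier at each level? And how far does its number differ from one level to the next?

Energies are given in electronic energy at B3LYP-D3(BJ)/def2-SVP in the gas phase, unless something else is named, and a barrier is counted from the reactant at its lowest located minimum. For our starting number, the calculation has a barrier of 46.6 kcal/mol in electronic energy above the reactant at its lowest located minimum at B3LYP-D3(BJ)/def2-SVP in the gas phase. The first single point brings a barrier of 51.8 kcal/mol in electronic energy above the reactant at its lowest located minimum at B3LYP/6-31G(d)//B3LYP-D3(BJ)/def2-SVP in the gas phase. The next one comes to a barrier of 51.8 kcal/mol in electronic energy above the reactant at its lowest located minimum at M06-2X/6-31G(d)//B3LYP-D3(BJ)/def2-SVP in the gas phase. A third gives a barrier of 50.7 kcal/mol in electronic energy above the reactant at its lowest located minimum at M06-2X/def2-TZVP//B3LYP-D3(BJ)/def2-SVP in the gas phase. The last of them stands at a barrier of 52.1 kcal/mol in electronic energy above the reactant at its lowest located minimum at ωB97X-D/6-311+G(d,p)//B3LYP-D3(BJ)/def2-SVP in the gas phase.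

Now we turn to the two ends of the step. How do the arene and dihydrogen lie against the diene? We begin again from the starting level, with a reaction energy of -1.0 kcal/mol in electronic energy between the separate, relaxed molecules of the two sides at B3LYP-D3(BJ)/def2-SVP in the gas phase. The first single point brings a reaction energy of -2.6 kcal/mol in electronic energy between the separate, relaxed molecules of the two sides at B3LYP/6-31G(d)//B3LYP-D3(BJ)/def2-SVP in the gas phase. The next one comes to a reaction energy of 2.1 kcal/mol in electronic energy between the separate, relaxed molecules of the two sides at M06-2X/6-31G(d)//B3LYP-D3(BJ)/def2-SVP in the gas phase. A third gives a reaction energy of 0.4 kcal/mol in electronic energy between the separate, relaxed molecules of the two sides at M06-2X/def2-TZVP//B3LYP-D3(BJ)/def2-SVP in the gas phase. The last stands at a reaction energy of 2.6 kcal/mol in electronic energy between the separate, relaxed molecules of the two sides at ωB97X-D/6-311+G(d,p)//B3LYP-D3(BJ)/def2-SVP in the gas phase.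

Back to the barrier, then, and we write each single point beside the number from the level of the structures, in the same order as before. For the first of them, going from B3LYP-D3(BJ)/def2-SVP to B3LYP/6-31G(d)//B3LYP-D3(BJ)/def2-SVP, in electronic energy in the gas phase, raises the barrier, counted from the reactant at its lowest located minimum, by 5.2 kcal/mol. For the next, going from B3LYP-D3(BJ)/def2-SVP to M06-2X/6-31G(d)//B3LYP-D3(BJ)/def2-SVP, in electronic energy in the gas phase, raises the barrier, counted from the reactant at its lowest located minimum, by 5.2 kcal/mol. For the third, going from B3LYP-D3(BJ)/def2-SVP to M06-2X/def2-TZVP//B3LYP-D3(BJ)/def2-SVP, in electronic energy in the gas phase, raises the barrier, counted from the reactant at its lowest located minimum, by 4.0 kcal/mol. And for the last, going from B3LYP-D3(BJ)/def2-SVP to ωB97X-D/6-311+G(d,p)//B3LYP-D3(BJ)/def2-SVP, in electronic energy in the gas phase, raises the barrier, counted from the reactant at its lowest located minimum, by 5.4 kcal/mol.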